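`C[C:3]([CH:9]=[CH2:7])=[CH2:4].O=[N+]([O-])[C:6]#[C:1]C(F)(F)F>>C[C:3]1=[CH:9][CH2:7][C:6]([N+](=O)[O-])=[C:1](C(F)(F)F)[CH2:4]1`

`Br[C:3]([CH:9]=[CH2:7])=[CH2:4].O=[N+]([O-])[C:6]#[C:1]C(F)(F)F>>O=[N+]([O-])[C:6]1=[C:1](C(F)(F)F)[CH2:4][C:3](Br)=[CH:9][CH2:7]1`

One class holds both reactions shown: taken from left to right as drawn, either one is a Diels-Alder reaction with an alkyne as the dienophile.

One group is changed from one reaction to the other: the methyl member has a methyl group on C3, the bromo member a bromine atom on C3. On the left-hand side of each reaction stand two molecules. One is a diene in which C4 is doubly bonded to C3, C3 singly bonded to C9 and C9 doubly bonded to C7; the other is an alkyne whose triple bond C6-C1 bears a nitro group on C6 and a trifluoromethyl group on C1. On the right-hand side stands one molecule, a six-membered ring of C3, C9, C7, C6, C1 and C4. It has two new bonds, C7-C6 and C4-C1. No link between two atoms of the left-hand side is gone. In the ring, C3-C4 drops to a single bond, C7-C9 drops to a single bond, C9-C3 rises to a double bond, and C6-C1 drops from a triple to a double bond. On both sides the changed group sits on C3, itself an atom whose bonds change. C3 belongs to neither new bond and stands next to C4, which carries one of them.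

What is compared throughout is the electronic reaction energy in the gas phase; one definition serves both members: right-hand side less left-hand side, taken between the separate, relaxed molecules of the two sides; the four numbers rest on the structures optimised at B3LYP-D3(BJ)/def2-SVP; which member has the lower, that is the more negative, reaction energy is said only for differences above 1.0 kcal/mol.

At B3LYP/def2-SVP the reaction energy of the methyl member is -80.0 kcal/mol and that of the bromo member -78.7 kcal/mol, so that the methyl member lies 1.3 kcal/mol lower.

The methyl member's reaction energy at B3LYP-D3(BJ)/def2-SVP amounts to -88.2 kcal/mol, the bromo member's to -87.0 kcal/mol; the difference comes to 1.2 kcal/mol, and the lower value belongs to the methyl member.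

Run the bromo member's reaction forwards and the methyl member's backwards, on paper: the energy of that exchange is the bromo member's reaction energy less the methyl member's.

On going from B3LYP/def2-SVP to B3LYP-D3(BJ)/def2-SVP the reaction energy of the methyl member shifts by -8.2 kcal/mol, the one of the bromo member by -8.3 kcal/mol; the difference between the two changes by 0.1 kcal/mol, from +1.3 kcal/mol to +1.2 kcal/mol.

From 157 reactions of this class 112 pairs were formed and counted: by size, reaction energies shift by 9.1 kcal/mol in the median and differences change by 0.3 kcal/mol; eight in ten differences change by no more than 0.8 kcal/mol; for the 89 pairs that can be ranked at B3LYP/def2-SVP, the ranking at B3LYP-D3(BJ)/def2-SVP is the same in 87, reversed in none and too close to call in 2; this pair is one of the pairs counted for the class.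

For one more pair from the class, estimate the difference at B3LYP-D3(BJ)/def2-SVP by the one at B3LYP/def2-SVP; eight times out of ten the two lie within 0.8 kcal/mol; in 87 of the 89 ranked pairs the lower member stays the same; for a single reaction energy the median shift is 9.1 kcal/mol: at least twice a difference's 0.3 kcal/mol; the accuracy of either level is not what these counts test.

Held against that rule, this pair's difference changes by 0.1 kcal/mol, within the rule's 0.8 kcal/mol; at B3LYP/def2-SVP as at B3LYP-D3(BJ)/def2-SVP, the lower reaction energy belongs to the methyl member.

How often such an estimate holds was counted on some computed cases of the class; for further cases it may hold less often.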